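For the step `C[OH:8].[H]/N=[CH:9]\[CH2:7]C>>C[CH3:7].[H]/N=[CH:9]\[O:8]C`, what is the barrier in each of two kinds of calculation, where does the step stand among its class, and what allowance carries over to a next step of the class?

C7-H8 and C9-O8 have to be made, and O8-H8 and C7-C9 have to be broken. A class here gathers steps in which the same bonds change; in this step a carbon-hydrogen bond forms, a carbon-oxygen bond forms, a carbon-carbon bond breaks and a hydrogen-oxygen bond breaks; its fellow members are steps that start from two molecules, from a public data set, recomputed here. The sorting looks at the changing bonds and at which of them share an atom, at nothing beyond in the molecules; the members hold up to 10 non-hydrogen atoms.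

Methanol brings O8, which bears a methyl group and H8. The other molecule is an imine with three carbons. Its imine carbon, C9, is double-bonded to a nitrogen that carries a hydrogen, and C9 also bears a hydrogen of its own. C7 is a methylene carbon with a methyl group on it, joined to C9 by C7-C9. Both reactants are neutral and open-chain. H8 moves from O8 to C7, and O8 takes the place on C9 that C7 gives up. At the saddle point, C7, H8, O8 and C9 form a ring of four atoms. The new bond C7-H8 gives ethane, in which C7 is a methyl carbon. The new bond C9-O8 gives an imidate, in which C9 bears a methoxy group where the ethyl group stood.

Geometries from B3LYP-D3(BJ)/def2-SVP; on them electronic energies in the gas phase, barriers from the separated molecules. Between M06-2X/def2-TZVP and ωB97M-V/def2-TZVP this step's barrier moves by -0.1 kcal/mol: from 84.5 kcal/mol to 84.4 kcal/mol. Its class, 69 steps computed alike, has a median of -0.3 kcal/mol for that change, with eight of ten from -1.3 kcal/mol to +0.2 kcal/mol: this step lies inside that span. A small median move, -0.3 kcal/mol: the allowance is what to mind; what carries over to a next step computed alike is the barrier at M06-2X/def2-TZVP plus the class's median, with an allowance of 1.0 kcal/mol, as an estimate of the barrier at ωB97M-V/def2-TZVP: the sum lay that near in eight of ten or more of the steps counted. Left as it stands, this step's 84.5 kcal/mol at M06-2X/def2-TZVP lies 0.1 kcal/mol from its barrier at ωB97M-V/def2-TZVP; the class's median added gives a sum of 84.2 kcal/mol, 0.2 kcal/mol away: within the allowance; on this step the median added makes the miss larger, not smaller. This step belongs to the 69 steps counted.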